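At the reactant end of the path, no bond joins the two partners, and the step is drawn as `[CH2:1]=[N+:4]=[N-:7].c1ccc([N:6]=[C:8]=[S:3])cc1>>c1ccc(/[N:6]=[C:8]2/[N:7]=[N:4][CH2:1][S:3]2)cc1`. In the diazo compound, the methylene carbon C1 carries two hydrogens and is drawn double-bonded to N4, which bears a formal positive charge. N4 is in turn drawn double-bonded to the terminal atom N7, which bears a formal negative charge. In the isothiocyanate, a phenyl ring stands on N6, and the central carbon C8 is drawn double-bonded to N6 on one side and to S3 on the other.

The product side carries a five-membered ring. Its members are C1, N4, N7, C8 and S3, while N6 stands outside the ring on C8, still bearing the phenyl ring. Two new bonds form: C1-S3 and N7-C8. S3-C8 drops to a single bond. C1-N4 drops to a single bond as well. The formal charges drawn on N4 and N7 are gone on the product side. As drawn, from left to right, this step is a 1,3-dipolar cycloaddition of a diazo compound to an isothiocyanate. This way round at the carbon-sulfur double bond is one of several ways in which these two partners could add: at either double bond of the isothiocyanate group, and either way round at each; calculation alone does not settle which way such partners take in an experiment.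

Here the level is B3LYP-D3(BJ)/def2-SVP in the gas phase, energies are told in electronic energy and a barrier is measured from the complex of the two partners, save where something else is named. Bond orders are Wiberg bond orders in the IAO basis. Where does the transition state lie? 47% of the stretch of the path in which the bonds change lies before the transition state. Attention goes to the pairs C1 with S3 and N7 with C8: once 47% of the stretch of the path in which the bonds change lies behind, the electronic energy at B3LYP-D3(BJ)/def2-SVP in the gas phase has come to 27.5 kcal/mol above the complex of the two partners; C1-S3 measures 2.50 Å (bond order 0.34), N7-C8 measures 2.04 Å (0.39).

How high is the transition state? The calculation gives a 27.5 kcal/mol barrier in electronic energy above the complex of the two partners at B3LYP-D3(BJ)/def2-SVP in the gas phase. Beside it stands a 27.0 kcal/mol barrier in electronic energy above the complex of the two partners at ωB97M-V/def2-TZVP//B3LYP-D3(BJ)/def2-SVP in the gas phase.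

How far have the two new bonds come at the transition state? The two forming bonds have made 36% of their change in bond order at the transition state, on average: by that measure (under 40% early, over 60% late) it is early; where it lies on the way, in per cent of the stretch, is another measure. The path has a single stage.

Attention stays on C1-S3 and N7-C8: once 73% of the stretch of the path in which the bonds change lies behind, the electronic energy at B3LYP-D3(BJ)/def2-SVP in the gas phase has come to 17.0 kcal/mol above the complex of the two partners; C1-S3 measures 2.25 Å (bond order 0.71), N7-C8 measures 1.73 Å (0.74). At 73% of that stretch the path is not yet at its end: the energy there lies 24.6 kcal/mol above the minimum at the product end of the path. The step as a whole has a reaction energy of -7.6 kcal/mol in electronic energy between the minima at the two ends of the path at B3LYP-D3(BJ)/def2-SVP in the gas phase. With the geometries unchanged, a better level, ωB97M-V/def2-TZVP, gives this step a reaction energy of -16.1 kcal/mol.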